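Start with the molecule as drawn, `CC[SiH2:6][N:8](C)[C:9](C)=[O:1]`. N8 carries three groups: a methyl, the acetyl carbon C9, and the silicon Si6. Si6 holds an ethyl group and two hydrogens. C9 carries a methyl of its own and a double bond to O1. O1 is joined to Si6 only through C9 and N8. The whole change is written `CC[SiH2:6][N:8](C)[C:9](C)=[O:1]>>CC[SiH2:6][O:1]/[C:9](C)=[N:8]/C`.

The step drawn here, read from left to right, is a 1,3-shift of a silyl group from nitrogen to oxygen.

Reading the two sides against each other, Si6-N8 breaks and Si6-O1 forms. N8-C9 rises to a double bond, and C9-O1 drops to a single bond. The ethyl group stays on Si6, and each methyl stays on its own atom.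

The saddle point and the minima on both sides were optimised at B3LYP-D3(BJ)/def2-SVP, in the gas phase; every other level here is a single point on those structures. Two plain questions come up for anyone thinking of making this product. How high is the barrier to this shift, and how do the two sides lie against each other? And what number does each of the other levels give for the same saddle point?

What follows is electronic energy at B3LYP-D3(BJ)/def2-SVP in the gas phase wherever nothing else is named, with each barrier counted from the reactant at its lowest located minimum.

For the geometry's own level, the calculation finds a barrier of 15.8 kcal/mol in electronic energy above the reactant at its lowest located minimum at B3LYP-D3(BJ)/def2-SVP in the gas phase. Between the two sides of the reaction it has a reaction energy of 6.3 kcal/mol in electronic energy between the separate, relaxed molecules of the two sides at B3LYP-D3(BJ)/def2-SVP in the gas phase.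

The first single point leaves out the dispersion term and comes to a barrier of 14.4 kcal/mol in electronic energy above the reactant at its lowest located minimum at B3LYP/def2-SVP//B3LYP-D3(BJ)/def2-SVP in the gas phase. At B3LYP-D3(BJ)/def2-SVP, in electronic energy, the D3(BJ) dispersion term raises the barrier, counted from the reactant at its lowest located minimum, by 1.3 kcal/mol. For the two sides, this single point has a reaction energy of 4.3 kcal/mol in electronic energy between the separate, relaxed molecules of the two sides at B3LYP/def2-SVP//B3LYP-D3(BJ)/def2-SVP in the gas phase.

The next single point uses another basis set and arrives at a barrier of 13.2 kcal/mol in electronic energy above the reactant at its lowest located minimum at B3LYP/6-31G(d)//B3LYP-D3(BJ)/def2-SVP in the gas phase. In electronic energy in the gas phase, the change from B3LYP-D3(BJ)/def2-SVP to B3LYP/6-31G(d)//B3LYP-D3(BJ)/def2-SVP lowers the barrier, counted from the reactant at its lowest located minimum, by 2.5 kcal/mol. The two sides stand apart there by a reaction energy of 2.9 kcal/mol in electronic energy between the separate, relaxed molecules of the two sides at B3LYP/6-31G(d)//B3LYP-D3(BJ)/def2-SVP in the gas phase.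

Two more single points bring in other functionals, each with its own basis set. The first of them yields a barrier of 13.5 kcal/mol in electronic energy above the reactant at its lowest located minimum at ωB97M-V/def2-TZVP//B3LYP-D3(BJ)/def2-SVP in the gas phase. In electronic energy in the gas phase, the change from B3LYP-D3(BJ)/def2-SVP to ωB97M-V/def2-TZVP//B3LYP-D3(BJ)/def2-SVP lowers the barrier, counted from the reactant at its lowest located minimum, by 2.2 kcal/mol. Its figure for the two sides is a reaction energy of 4.7 kcal/mol in electronic energy between the separate, relaxed molecules of the two sides at ωB97M-V/def2-TZVP//B3LYP-D3(BJ)/def2-SVP in the gas phase.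

The remaining single point comes out with a barrier of 17.1 kcal/mol in electronic energy above the reactant at its lowest located minimum at ωB97X-D/6-311+G(d,p)//B3LYP-D3(BJ)/def2-SVP in the gas phase, and for the two sides it has a reaction energy of 7.9 kcal/mol in electronic energy between the separate, relaxed molecules of the two sides at ωB97X-D/6-311+G(d,p)//B3LYP-D3(BJ)/def2-SVP in the gas phase. Set against the geometry's own level, in electronic energy in the gas phase, the change from B3LYP-D3(BJ)/def2-SVP to ωB97X-D/6-311+G(d,p)//B3LYP-D3(BJ)/def2-SVP raises the barrier, counted from the reactant at its lowest located minimum, by 1.3 kcal/mol.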